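Look at the two molecules before you think about any energy. The first is `CC(=O)[C:5]#[N+:8][N-:2]C`. Its carbon C5 carries an acetyl group on one side and is joined to N8 on the other, and N8, drawn with a positive charge, is joined to N2, drawn with a negative charge and bearing a methyl group. The second molecule is `N#C[C:9]#[CH:4]`, an alkyne in which C9 carries a cyano group and C4 carries only a hydrogen.

What has to happen to reach `CC(=O)[c:5]1[n:8][n:2](C)[cH:4][c:9]1C#N`? Two new bonds are needed. C5-C9 forms, and N2-C4 forms. That joins the three-atom chain C5, N8, N2 to the two alkyne carbons, so the product holds a five-membered ring. In it the acetyl group on C5 and the cyano group on C9 sit on neighbouring ring atoms, while the methyl-bearing N2 sits next to C4 with its hydrogen. The formal charges of the first molecule are gone in the product as drawn.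

Now you need an energy, and an energy always belongs to some level. Here is the convention: what follows is electronic energy at B3LYP-D3(BJ)/def2-SVP in the gas phase wherever nothing else is named, with each barrier counted from the separated molecules. The saddle point and the minima on both sides were optimised at that level, and every other level you will hear is a single point on those structures.

How high is the saddle point, then? For this addition the calculation finds a barrier of 1.4 kcal/mol in electronic energy above the separated molecules at B3LYP-D3(BJ)/def2-SVP in the gas phase. And what lies on the product side? There you have a -113.4 kcal/mol reaction energy in electronic energy between the separate, relaxed molecules of the two sides at B3LYP-D3(BJ)/def2-SVP in the gas phase.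

What does the same step look like with another basis set? You obtain a barrier of 0.7 kcal/mol in electronic energy above the separated molecules at B3LYP-D3(BJ)/6-31G(d)//B3LYP-D3(BJ)/def2-SVP in the gas phase. Set against the geometry's own level, going from B3LYP-D3(BJ)/def2-SVP to B3LYP-D3(BJ)/6-31G(d)//B3LYP-D3(BJ)/def2-SVP, in electronic energy in the gas phase, moves the barrier, counted from the separated molecules, by 0.8 kcal/mol, which counts as about the same.

Next comes the level without the added correction term in its name. The single points yield a barrier of 7.2 kcal/mol in electronic energy above the separated molecules at B3LYP/6-31G(d)//B3LYP-D3(BJ)/def2-SVP in the gas phase. As for the shift, going from B3LYP-D3(BJ)/def2-SVP to B3LYP/6-31G(d)//B3LYP-D3(BJ)/def2-SVP, in electronic energy in the gas phase, raises the barrier, counted from the separated molecules, by 5.8 kcal/mol. The product side at this level comes out as a -107.0 kcal/mol reaction energy in electronic energy between the separate, relaxed molecules of the two sides at B3LYP/6-31G(d)//B3LYP-D3(BJ)/def2-SVP in the gas phase.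

Now change the first part of the name. One such level returns a barrier of 0.7 kcal/mol in electronic energy above the separated molecules at PBE0-D3(BJ)/def2-SVP//B3LYP-D3(BJ)/def2-SVP in the gas phase, and going from B3LYP-D3(BJ)/def2-SVP to PBE0-D3(BJ)/def2-SVP//B3LYP-D3(BJ)/def2-SVP, in electronic energy in the gas phase, moves the barrier, counted from the separated molecules, by 0.8 kcal/mol, which counts as about the same. Its product side stands at a -124.8 kcal/mol reaction energy in electronic energy between the separate, relaxed molecules of the two sides at PBE0-D3(BJ)/def2-SVP//B3LYP-D3(BJ)/def2-SVP in the gas phase.

Two levels remain. One of them delivers a barrier of 5.3 kcal/mol in electronic energy above the separated molecules at M06-2X/6-311+G(d,p)//B3LYP-D3(BJ)/def2-SVP in the gas phase. Here going from B3LYP-D3(BJ)/def2-SVP to M06-2X/6-311+G(d,p)//B3LYP-D3(BJ)/def2-SVP, in electronic energy in the gas phase, raises the barrier, counted from the separated molecules, by 3.9 kcal/mol. The other one has a barrier of 7.2 kcal/mol in electronic energy above the separated molecules at ωB97X-D/def2-TZVP//B3LYP-D3(BJ)/def2-SVP in the gas phase. For this last comparison, going from B3LYP-D3(BJ)/def2-SVP to ωB97X-D/def2-TZVP//B3LYP-D3(BJ)/def2-SVP, in electronic energy in the gas phase, raises the barrier, counted from the separated molecules, by 5.7 kcal/mol.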